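`C=C/[N:2]=[N:5]/[CH:8](N)N`

Two bonds carry this step: C8-H8 breaks and N5-H8 forms. The starting molecule is `C=C/[N:2]=[N:5]/[CH:8](N)N`. In it C8 bears two amino groups, the hydrogen H8 and the nitrogen N5, and N5 is joined by a double bond to N2, which holds a vinyl group.

Where does H8 end up? It passes from C8 to the neighbouring atom N5, and the result is `[CH2-]/C=[N:2]\[NH:5][C:8](N)=[NH2+]`. As drawn, this structure has a negative formal charge on the terminal methylene carbon and a positive one on an amino nitrogen attached to C8.

What else changes in the drawing? N5-N2 drops to a single bond. N2 is now drawn with a double bond to the carbon of the former vinyl group, that group's own double bond drops to a single bond, and the bond from C8 to one amino nitrogen rises to a double bond.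

What shape does the saddle point have? H8 moves between two atoms that are themselves bonded, so C8, N5 and H8 form a three-membered ring of reacting atoms at the transition state. N2 stands outside that ring, and with it the changing bond N5-N2.

Where do the geometries come from? The saddle point and the minima on both sides were optimised at B3LYP-D3(BJ)/def2-SVP in the gas phase, and each of the other levels is a single point on those structures. For what comes next, energies are given in electronic energy at B3LYP-D3(BJ)/def2-SVP in the gas phase, unless something else is named, and a barrier is counted from the minimum at the reactant end of the path.

How high is the barrier at each level? In the calculation, with the saddle point and the minima on both sides kept as optimised at B3LYP-D3(BJ)/def2-SVP, the barrier in electronic energy above the minimum at the reactant end of the path in the gas phase comes to 36.8 kcal/mol at B3LYP-D3(BJ)/def2-SVP, 36.9 kcal/mol at B3LYP/def2-SVP, 41.7 kcal/mol at M06-2X/def2-TZVP and 42.8 kcal/mol at ωB97M-V/def2-TZVP.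

What does the reaction energy come to at the geometry's own level? The two minima are separated by a reaction energy of -6.5 kcal/mol in electronic energy between the minima at the two ends of the path at B3LYP-D3(BJ)/def2-SVP in the gas phase. The same functional taken free of its dispersion term yields a reaction energy of -6.1 kcal/mol in electronic energy between the minima at the two ends of the path at B3LYP/def2-SVP//B3LYP-D3(BJ)/def2-SVP in the gas phase. The next level in the series has a reaction energy of -2.0 kcal/mol in electronic energy between the minima at the two ends of the path at M06-2X/def2-TZVP//B3LYP-D3(BJ)/def2-SVP in the gas phase. For the remaining level the result is a reaction energy of -0.2 kcal/mol in electronic energy between the minima at the two ends of the path at ωB97M-V/def2-TZVP//B3LYP-D3(BJ)/def2-SVP in the gas phase.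

What does the dispersion term do to the barrier? The computed answer is that at B3LYP-D3(BJ)/def2-SVP, in electronic energy, the D3(BJ) dispersion term moves the barrier, counted from the minimum at the reactant end of the path, by 0.1 kcal/mol, which counts as about the same.

How does the barrier shift against the geometry's own level? For this saddle point, going from B3LYP-D3(BJ)/def2-SVP to M06-2X/def2-TZVP//B3LYP-D3(BJ)/def2-SVP, in electronic energy in the gas phase, raises the barrier, counted from the minimum at the reactant end of the path, by 4.9 kcal/mol. With the remaining level, going from B3LYP-D3(BJ)/def2-SVP to ωB97M-V/def2-TZVP//B3LYP-D3(BJ)/def2-SVP, in electronic energy in the gas phase, raises the barrier, counted from the minimum at the reactant end of the path, by 6.1 kcal/mol.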